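`CC(=O)/[CH:6]=[N+:7](\C)[CH2-:1].CO[CH:2]=[CH2:3]`

C6-C3 and C1-C2 are the bonds to be made, and none is to be broken entirely, in the reaction as drawn: `CC(=O)/[CH:6]=[N+:7](\C)[CH2-:1].CO[CH:2]=[CH2:3]>>CO[C@H:2]1[CH2:1][N:7](C)[C@H:6](C(C)=O)[CH2:3]1`. As drawn, from left to right, this step is a 1,3-dipolar cycloaddition of an azomethine ylide to an alkene. The azomethine ylide `[CH2-:1]/[N+:7](C)=[CH:6]/C(C)=O` has N7 as its middle atom, with a formal positive charge there and a formal negative charge on C1, a methylene end. N7 also bears a methyl group and is double-bonded to C6, which holds one hydrogen and an acetyl group. The alkene `[CH2:3]=[CH:2]OC` has a methoxy group and one hydrogen on C2, and C3 is its methylene end. C6-C3 joins the acetyl-bearing carbon to that methylene end, and C1-C2 joins the methylene end of the ylide to the methoxy-bearing carbon. C3-C2 drops to a single bond. The double bond at N7 becomes a single bond, and both formal charges are gone from the product `CO[C@@H:2]1[CH2:3][C@@H:6](C(C)=O)[N:7](C)[CH2:1]1`. This product is a five-membered ring of N7, C1, C2, C3 and C6, with stereocentres at C2 and C6 as drawn. Barriers are heights above the separated molecules; every barrier here is an electronic energy at B3LYP-D3(BJ)/def2-SVP; no structure was relaxed in a solvent model: each such model acts on the gas-phase geometries as they are. The barrier of this step is 5.5 kcal/mol in the gas phase, 7.9 kcal/mol in a conductor-like polarizable continuum model of acetonitrile: a change of +2.4 kcal/mol. With 112 steps of this class counted, a median shift of +2.4 kcal/mol is found, and a span of +1.7 kcal/mol to +3.5 kcal/mol for eight of ten; this step, itself counted, lies within that span. For a further step that belongs to this class, the estimate of the barrier in the conductor-like model of acetonitrile is the value in the gas phase plus 2.4 kcal/mol; the margin on that is 1.1 kcal/mol, the span's greatest distance from the median; the margin takes up the spread of the shift: how near a continuum model comes to a real solvent is another matter. For the step at hand, 5.5 kcal/mol plus 2.4 kcal/mol gives 7.9 kcal/mol, the very value computed in the conductor-like model of acetonitrile, to the tenth; had nothing been added, 2.4 kcal/mol would lie between the two.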